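Start with the drawing, and you will see which groups sit on the reacting atoms: `C1CCC(C[CH2:6][N+:3]#[C-:9])C1>>C1CCC(C[CH2:6][C:9]#[N:3])C1`. As drawn, from left to right, this step is a rearrangement of an isocyanide to a nitrile. What do you have on the left? `[C-:9]#[N+:3][CH2:6]CC1CCCC1` is a cyclopentane ring with a two-carbon chain on one ring carbon. Where are the reacting atoms? C6 is the methylene carbon at the end of that chain, and its carbon neighbour is a second methylene, which is bonded to the ring. On the left, C6 is also bonded to N3, which bears a formal plus charge and a triple bond to the terminal atom C9, and C9 bears a formal minus charge. What do you have on the right? `[N:3]#[C:9][CH2:6]CC1CCCC1` is the nitrile, with a cyano group on C6: C9 is the cyano carbon, N3 is the terminal atom triple-bonded to it, and neither bears a formal charge. Which bonds change? C6-C9 forms, and C6-N3 breaks. Reaction energies are differences between the reactant and the product, each at its lowest located minimum; one set of geometries, optimised at B3LYP-D3(BJ)/def2-SVP, serves both levels; the comparison is of electronic energies in the gas phase. From B3LYP-D3(BJ)/def2-SVP to ωB97M-V/def2-TZVP this step's reaction energy goes from -20.0 kcal/mol to -20.5 kcal/mol; that is a shift of -0.5 kcal/mol. In this class, with 192 steps counted, the median shift is -0.5 kcal/mol and eight of ten fall between -0.6 kcal/mol and -0.3 kcal/mol; among those counted, this step lies inside that span. As to a further step of the class, the estimate of the reaction energy at ωB97M-V/def2-TZVP is the value at B3LYP-D3(BJ)/def2-SVP less 0.5 kcal/mol, give or take 0.2 kcal/mol (how far the span above reaches from its median); such a margin covers the move from one level to the other and says nothing of the error left at the second. On this step -20.0 kcal/mol less 0.5 kcal/mol gives -20.5 kcal/mol, which is the value computed at ωB97M-V/def2-TZVP to the tenth.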